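What can be read off the drawing before any energy is asked for? The reactant `[H]/N=C1/N[CH:6]=[N:1][CH2:5]1` is a five-membered ring. C5 is a ring carbon that carries H5 and sits between N1 and the ring carbon that bears the exocyclic imine group. N1 is a ring nitrogen with no hydrogen of its own, drawn with a double bond to C6, and C6 carries one hydrogen and is joined on its other side to a ring nitrogen that has a hydrogen.

The product `[NH-]c1[nH][cH+:6][nH:1][cH:5]1` has the former H5 on N1. So C5-H5 breaks and N1-H5 forms, and H5 passes between two atoms that are themselves bonded. At the saddle point the reacting atoms N1, C5 and H5 form a ring of three atoms. The product is drawn with a negative formal charge on the exocyclic nitrogen and a positive one on C6.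

How high is the climb for this hydrogen shift? And how does the number move when the level is changed while the geometries stay as they are? A sceptic first needs to know what is being counted: the level is B3LYP-D3(BJ)/def2-SVP in the gas phase and the energies are given in electronic energy, unless something else is named; a barrier is counted from the minimum at the reactant end of the path.

For the climb at the level of the geometry, the calculation gives a barrier of 60.1 kcal/mol in electronic energy above the minimum at the reactant end of the path at B3LYP-D3(BJ)/def2-SVP in the gas phase. What do the two other levels say of the same structures? The calculation gives a barrier of 61.5 kcal/mol in electronic energy above the minimum at the reactant end of the path at M06-2X/def2-TZVP//B3LYP-D3(BJ)/def2-SVP in the gas phase. Next the calculation gives a barrier of 62.6 kcal/mol in electronic energy above the minimum at the reactant end of the path at ωB97M-V/def2-TZVP//B3LYP-D3(BJ)/def2-SVP in the gas phase.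

Where does the product minimum lie against the reactant minimum? The calculation gives a reaction energy in electronic energy between the minima at the two ends of the path at B3LYP-D3(BJ)/def2-SVP in the gas phase that comes to 21.1 kcal/mol. The next level yields a reaction energy in electronic energy between the minima at the two ends of the path at M06-2X/def2-TZVP//B3LYP-D3(BJ)/def2-SVP in the gas phase that comes to 22.8 kcal/mol. The third yields a reaction energy in electronic energy between the minima at the two ends of the path at ωB97M-V/def2-TZVP//B3LYP-D3(BJ)/def2-SVP in the gas phase that comes to 24.6 kcal/mol.

What remains is the size of each shift in the barrier against the level of the geometry. According to the calculation, going from B3LYP-D3(BJ)/def2-SVP to M06-2X/def2-TZVP//B3LYP-D3(BJ)/def2-SVP, in electronic energy in the gas phase, raises the barrier, counted from the minimum at the reactant end of the path, by 1.4 kcal/mol. In the same way, going from B3LYP-D3(BJ)/def2-SVP to ωB97M-V/def2-TZVP//B3LYP-D3(BJ)/def2-SVP, in electronic energy in the gas phase, raises the barrier, counted from the minimum at the reactant end of the path, by 2.6 kcal/mol.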